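In `C1CO[B:9]([CH2:5][CH:1]=[CH2:8])O1.c1coc([CH:7]=[O:2])n1>>c1coc([C@H:7]([CH2:8][CH:1]=[CH2:5])[O:2][B:9]2OCCO2)n1`, two bonds have to be made, C8-C7 and B9-O2, and one has to be broken, C5-B9. The allyl boronate carries its boron B9 on the methylene carbon C5; C5 is joined to C1, and C1 is double-bonded to the terminal carbon C8. Boron also sits in a five-membered ring with two oxygens and a two-carbon bridge. The partner is an aldehyde on an oxazole ring: C7 bears one hydrogen, the double-bonded oxygen O2 and the ring carbon that stands between oxygen and nitrogen. C8-C7 joins the aldehyde carbon to the terminal carbon C8 and not to C5, so the three-carbon chain is transposed. The carbon that bore boron ends as the new terminal methylene C5, and the old terminal carbon C8 ends as a methylene on C7. C1-C5 rises to a double bond and C8-C1 drops to a single bond, so the double bond moves one position along the chain. O2-C7 drops to a single bond, and O2 stays on C7 as an oxygen bound to B9. B9 has three neighbours on both sides: it trades C5 for O2 and retains its two ring oxygens. C7 goes from three neighbours to four, namely hydrogen, O2, the oxazole ring and C8, and these four different groups make it a stereocentre in the product. Neither side as drawn holds a formal charge. At the saddle point of this step, B9, C5, C1, C8, C7 and O2, in that order, form a ring of six atoms, a chair. No structure was relaxed in a solvent: each number there rests on single points at the gas-phase geometries and is set against the gas phase; energies are electronic, at B3LYP-D3(BJ)/def2-SVP, the barrier counted from the complex of the two partners; 0.5 kcal/mol or less counts as about the same. For this chair transition state the calculation finds a barrier of 8.2 kcal/mol in the gas phase. The conductor-like model lowers the barrier by 0.6 kcal/mol in acetonitrile and lowers it by 0.3 kcal/mol in toluene: the second counts as about the same as in the gas phase. SMD lowers the barrier by 0.3 kcal/mol in acetonitrile and lowers it by 0.1 kcal/mol in toluene: both count as about the same as in the gas phase. The conductor-like model and SMD lie within 0.5 kcal/mol of each other in the barrier, for each solvent. The oxazole ring and the five-membered boron ring stand as drawn on both sides of the step. By charge is meant the IAO charge. The labelled atoms are, as drawn, B9 and the allyl carbons C5, C1 and C8 of the boronate, with C7 and O2 of the aldehyde; at them C8-C7 and B9-O2 form, C5-B9 breaks, C1-C5 rises to a double bond, and C8-C1 and O2-C7 drop to single bonds. At the transition state the labelled atoms bear 0.27 e less charge, signs aside, than at the reactant end of the path. Of every 100 steps computed alike whose labelled atoms bear over 0.10 e less charge, signs aside, at the transition state, acetonitrile in the conductor-like model lowers the barrier in 31, leaves it about the same in 35 and raises it in 34: this step is one of the 31 with the lower barrier; in SMD acetonitrile leaves this step's barrier about the same.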